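The drawing carries the whole setup: `C[C:4]#[N+:6][CH2-:2].CCC/[CH:5]=[CH:1]\C>>CCC[C@H:5]1[C:4](C)=[N:6][CH2:2][C@H:1]1C`. On the left, C4 carries a methyl group and is triple-bonded to N6. N6 bears the formal positive charge and carries the methylene end C2, which bears the formal negative charge. In the alkene, C5 carries a propyl chain and C1 carries a methyl group, and each of these two carbons also has one hydrogen. On the right, C4-C5 and C2-C1 are new bonds, C4-N6 drops to a double bond, and C5-C1 drops to a single bond. Reading round the product, C4, N6, C2, C1 and C5 make up a five-membered ring.

As drawn, from left to right, this step is a 1,3-dipolar cycloaddition of a nitrile ylide to an alkene.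

How high is the barrier of this step? Which number does a chemist quote for it? How far does that number move with the kind of energy, with the method on unchanged geometries, and with the surrounding medium?

To pin the word down, unless something else is named, an energy here is an electronic energy at ωB97M-V/def2-TZVP on geometries from B3LYP-D3(BJ)/def2-SVP in the gas phase and a barrier is counted from the separated molecules. On that footing, the saddle point has a barrier that comes to 8.8 kcal/mol above the separated molecules, in electronic energy at ωB97M-V/def2-TZVP//B3LYP-D3(BJ)/def2-SVP in the gas phase.

That is where the count starts. Then the vibrations enter, and the step shows a barrier that comes to 9.7 kcal/mol above the separated molecules, in electronic energy with zero-point energy at ωB97M-V/def2-TZVP//B3LYP-D3(BJ)/def2-SVP in the gas phase. The enthalpy is the next stop, with a barrier that comes to 9.3 kcal/mol above the separated molecules, in enthalpy at ωB97M-V/def2-TZVP//B3LYP-D3(BJ)/def2-SVP in the gas phase.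

The free energy of activation is the free-energy difference between the saddle point and the separated starting materials, the quantity that goes with how fast a step runs at a given temperature.

The calculation arrives at a barrier that comes to 22.1 kcal/mol above the separated molecules, in free energy (harmonic, 1 atm) at ωB97M-V/def2-TZVP//B3LYP-D3(BJ)/def2-SVP in the gas phase. A different treatment of the low modes gives a barrier that comes to 22.5 kcal/mol above the separated molecules, in free energy (low modes after Grimme, 1 atm) at ωB97M-V/def2-TZVP//B3LYP-D3(BJ)/def2-SVP in the gas phase. A different standard state brings a barrier that comes to 20.2 kcal/mol above the separated molecules, in free energy (harmonic, 1 M) at ωB97M-V/def2-TZVP//B3LYP-D3(BJ)/def2-SVP in the gas phase. With both of those choices in place, the step has a barrier that comes to 20.6 kcal/mol above the separated molecules, in free energy (low modes after Grimme, 1 M) at ωB97M-V/def2-TZVP//B3LYP-D3(BJ)/def2-SVP in the gas phase. On the method that made the geometries, at B3LYP-D3(BJ)/def2-SVP in the gas phase, free energy (harmonic, 1 M) in place of electronic energy raises the barrier, counted from the separated molecules, by 11.4 kcal/mol.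

Now keep the geometries and swap the method. With the saddle point and the minima on both sides kept as optimised at B3LYP-D3(BJ)/def2-SVP, the barrier in electronic energy above the separated molecules in the gas phase comes to 6.0 kcal/mol at B3LYP-D3(BJ)/def2-SVP, 7.9 kcal/mol at M06-2X/6-311+G(d,p), 6.4 kcal/mol at PBE0-D3(BJ)/def2-TZVP, 8.1 kcal/mol at ωB97X-D/def2-SVP and 8.8 kcal/mol at ωB97M-V/def2-TZVP. Set against the method that made the geometries, going from B3LYP-D3(BJ)/def2-SVP to M06-2X/6-311+G(d,p)//B3LYP-D3(BJ)/def2-SVP, in electronic energy in the gas phase, raises the barrier, counted from the separated molecules, by 1.9 kcal/mol. Next, going from B3LYP-D3(BJ)/def2-SVP to ωB97X-D/def2-SVP//B3LYP-D3(BJ)/def2-SVP, in electronic energy in the gas phase, raises the barrier, counted from the separated molecules, by 2.1 kcal/mol. And going from B3LYP-D3(BJ)/def2-SVP to PBE0-D3(BJ)/def2-TZVP//B3LYP-D3(BJ)/def2-SVP, in electronic energy in the gas phase, moves the barrier, counted from the separated molecules, by 0.4 kcal/mol: the two values count as about the same.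

Last come the surroundings. The barrier, counted from the separated molecules, rises by 1.7 kcal/mol on the way from the gas phase into the SMD (solvation model based on density) continuum model of toluene, at B3LYP-D3(BJ)/def2-SVP, in electronic energy. With another continuum, the barrier, counted from the separated molecules, rises by 1.8 kcal/mol on the way from the gas phase into a conductor-like polarizable continuum model of acetonitrile, at B3LYP-D3(BJ)/def2-SVP, in electronic energy. With one more, the barrier, counted from the separated molecules, rises by 2.2 kcal/mol on the way from the gas phase into the SMD (solvation model based on density) continuum model of acetonitrile, at B3LYP-D3(BJ)/def2-SVP, in electronic energy.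

Where does the step lead? The path has a reaction energy of -65.5 kcal/mol between the minima at the two ends of the path, in electronic energy at B3LYP-D3(BJ)/def2-SVP in the gas phase. The path shows a reaction energy of -73.8 kcal/mol between the minima at the two ends of the path, in electronic energy at ωB97M-V/def2-TZVP//B3LYP-D3(BJ)/def2-SVP in the gas phase.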